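`COC(=O)N[C:4](/[CH:1]=[CH:9]/COC[CH:3]=[CH2:6])=[CH2:2]`

Notes on this step, for later use. C4 carries the nitrogen of a methyl carbamate and is double-bonded to the terminal methylene C2. C1 links C4 to C9, and C1 is double-bonded to C9. C9 carries the ether tether: a methylene, an oxygen, a second methylene. That tether ends at C3, which is double-bonded to the terminal methylene C6.

The reaction as drawn: `COC(=O)N[C:4](/[CH:1]=[CH:9]/COC[CH:3]=[CH2:6])=[CH2:2]>>COC(=O)N[C:4]1=[CH:1][C@@H:9]2COC[C@@H:3]2[CH2:6][CH2:2]1`. As drawn, from left to right, this step is an intramolecular Diels-Alder reaction.

Reading the drawing: C2, C4, C1 and C9 make up the diene, and C3 and C6 make up the alkene. Two bonds form: C9-C3 closes the ring through the tether, and C2-C6 closes the other ring. C1-C4 rises to a double bond. C9-C1 drops to a single bond, and so do C4-C2 and C3-C6.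

The forecaster expected the short tether to hold C9 and C3 close, so C9-C3 should change before C2-C6. It reasoned that both bonds would form through a single transition state with no intermediate, so the path should run in one stage. The forecaster judged the diene a reasonably good partner for an unactivated alkene, and it expected the tether to add to the barrier. The transition state should sit roughly midway between the two ends of the path.

Now the path. For the numbers, energies are given in electronic energy at B3LYP-D3(BJ)/def2-SVP in the gas phase and a barrier is counted from the minimum at the reactant end of the path, unless something else is named. Also, by bond order is meant the Wiberg bond order in the IAO basis.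

On C9-C3 and C2-C6, at 1% of the stretch of the path in which the bonds change, the electronic energy at B3LYP-D3(BJ)/def2-SVP in the gas phase is 8.0 kcal/mol above the minimum at the reactant end of the path, with C9-C3 at 2.69 Å (bond order 0.05), C2-C6 at 2.70 Å (0.07).

Where does the transition state lie? The transition state is reached at 43% of the stretch of the path in which the bonds change. For the place of this saddle point, the blind forecast that the transition state would be central does not hold: early or late is judged here by the bond orders: on average the two forming bonds have come 34% of their way at the transition state (early under 40%, late over 60%), which makes it early; the place on the way, in per cent of the stretch, is a second measure.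

How high is the climb? The calculation gives a 23.2 kcal/mol barrier above the minimum at the reactant end of the path, in electronic energy at ωB97M-V/def2-TZVP//B3LYP-D3(BJ)/def2-SVP in the gas phase. Next to it stands a 17.5 kcal/mol barrier above the minimum at the reactant end of the path, in electronic energy at B3LYP-D3(BJ)/def2-SVP in the gas phase. The blind forecast of 26.0 kcal/mol for the barrier in electronic energy above the minimum at the reactant end of the path at B3LYP-D3(BJ)/def2-SVP in the gas phase turned out 8.5 kcal/mol too high.

Do the two new bonds change together or one after the other? C9-C3 is half changed at 56% of the stretch of the path in which the bonds change, and C2-C6 is half changed at 50% of that stretch. The blind forecast that C9-C3 would change before C2-C6 along the path has the numbers leaning against it: they put C2-C6 ahead, though not by enough on every measure for a firm call. The forecast that the path would run in one stage holds: along the path the bonds change in one stage.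

Back at C9-C3 and C2-C6, at 76% of the stretch of the path in which the bonds change, the electronic energy at B3LYP-D3(BJ)/def2-SVP in the gas phase is 2.7 kcal/mol below the minimum at the reactant end of the path, with C9-C3 at 1.99 Å (bond order 0.74), C2-C6 at 1.81 Å (0.86).

The point at 76% of that stretch is not the path's end: its energy stands 38.7 kcal/mol above the minimum at the product end of the path. The step comes out at a -41.4 kcal/mol reaction energy between the minima at the two ends of the path, in electronic energy at B3LYP-D3(BJ)/def2-SVP in the gas phase.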